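The forecaster's first thought, on seeing `[H]/N=[C:6](\[C:3](=C)OC=O)[NH2:4]` beside `C=[CH:3]OC=O` and `N=[C:6]=[NH:4]`, was that the amidine should split by a retro-addition through a small ring. Let us put the reaction on the board: `[H]/N=[C:6](\[C:3](=C)OC=O)[NH2:4]>>C=[CH:3]OC=O.N=[C:6]=[NH:4]`. What can we read off the drawing ourselves? In the reactant H4 is bonded to N4, N4 to C6, and C6 to C3, the alkene carbon that also bears the formyloxy group. In the products the former H4 is bonded to C3, and C6 belongs to a separate molecule together with both nitrogens. Between the two drawings C3-H4 forms, while N4-H4 breaks and C3-C6 breaks.

Now the forecaster's reasoning. The forecaster pictured the hydrogen bending back over C6 to reach a carbon that it thought had no lone pair to receive it. It reasoned that a hydrogen shift tied to the breaking of a carbon-carbon bond should cost a great deal. The forecaster thought that the formyloxy group would pull electron density from C3 and would steady the carbanion-like character there. It reasoned also that the remaining imine nitrogen should help C6 toward linear cumulene bonding. The forecaster concluded that these two effects should place the barrier somewhat below the middle of the range it had in mind.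

For the geometry, the forecaster argued that a lone pair would have to develop on C3 before that carbon could accept the proton, so that C3-C6 should be much stretched at the transition state. The hydrogen was expected to lie roughly between its two partners, and the forecaster guessed a C3-H4 distance on that footing. The forecaster judged the transition state to be late, because it thought the step would cost energy and expected the carbon-carbon bond to be well broken there.

The energies are electronic energies at B3LYP-D3/TZVP in the gas phase, each side as the set optimised it, each molecule on its own: the energies and the saddle point come from the RGD1 data set, which assigned the saddle point to this reaction with a trained classifier and reports no path followed from it at a DFT level. Ours are the bond orders (Wiberg, IAO basis) and the IAO charges, at B3LYP-D3(BJ)/def2-SVP on the set's geometries.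

We begin with the geometry of the four-membered ring of reacting atoms at the saddle point. For the new bond to hydrogen, the optimised structure has a C3-H4 distance of 1.49 Å at the transition state. The forecast of 1.45 Å for C3-H4 was 0.04 Å too short, which counts as a hit. On the nitrogen side of the hydrogen we find an N4-H4 distance of 1.23 Å. The carbon-carbon bond comes next, and the calculation finds a C3-C6 distance of 2.13 Å. For this separation, the forecast of 2.00 Å for C3-C6 was 0.13 Å too short, which counts as a hit.

How far has each bond come? The bond orders speak to that: we have C3-H4 with a bond order of 0.33, N4-H4 with a bond order of 0.47 and C3-C6 with a bond order of 0.29. The fourth bond of the ring also shows up here, as C6-N4 with a bond order of 1.54. Turned into shares, C3-C6 has made 69% of its change in bond order, and N4-H4 has made 47% of its change in bond order. For the forming bond, C3-H4 has made 35% of its change in bond order. C3-C6 is further along than C3-H4 at the transition state. Over the whole set, the three forming and breaking bonds have made 50% of their change in bond order on average at the transition state. On the look of the saddle point: the blind forecast that the transition state would be late does not hold: the saddle point is central.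

That leaves the energies. Comparing the two sides of the equation, the calculation gives a reaction energy of 16.6 kcal/mol. For the back reaction, vinyl formate and the carbodiimide face a reverse barrier above the separate products that comes to 64.8 kcal/mol. In the forward direction we arrive at a barrier above the reactant that comes to 81.5 kcal/mol. As to that height, the blind forecast of 76.0 kcal/mol for the barrier was 5.5 kcal/mol too low.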